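`CN(C)[C@H]1CS[C@H]([C:6](C)=[O:4])SC1.[RuH:3]<-1<-2<-3<-4<-5<-6(<-[cH]7[c]2(C)[cH]3[cH]4[c]5(C(C)C)[cH]76)[O]CC[NH:5]1C`

The hydride H3 and the amine nitrogen N5, which holds the proton H5, sit next to Ru3, and beside them lies a ketone whose carbonyl carbon C6 bears a methyl group and a dithiane ring that also carries a dimethylamino group: `CN(C)[C@H]1CS[C@H]([C:6](C)=[O:4])SC1.[RuH:3]<-1<-2<-3<-4<-5<-6(<-[cH]7[c]2(C)[cH]3[cH]4[c]5(C(C)C)[cH]76)[O]CC[NH:5]1C>>CN(C)[C@H]1CS[C@H]([C@@H:6](C)[OH:4])SC1.[Ru:3]<-1<-2<-3<-4<-56([N:5](C)CC[O]6)<-[cH]6[cH]5[c]4(C)[cH]1[cH]3[c]62C(C)C`. What happens here is the reduction of a carbonyl group by a ruthenium hydride and the amine bound beside it. An arrow in the drawing marks a ligand atom that lends electrons to the metal, and neighbouring carbons with arrows are held side-on as one unit. Energies and coordinates were obtained with OrbMol v2, a neural network potential. The ligands on Ru3 at the start include cymene and an amino alkoxide. The amino alkoxide closes a ring on Ru3 through N5 and its oxygen, and N5 also bears a methyl group. The two molecules lie together as a single complex at the start and at the end. By the drawing, C6-H3 and O4-H5 form, and Ru3-H3 and N5-H5 break. In the drawn end, C6 carries the former H3, the methyl group, the dithiane ring and the hydroxyl oxygen O4, and N5 stays on Ru3 as an amido nitrogen.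

The forecaster had the structures, the type of step, the method and a remark on the start, but no number. The forecaster reasoned that the hydride on the metal and the acidic proton on the neighbouring nitrogen could act together on the carbonyl, with the arene as a spectator and the strong alkoxide donor making the hydride more hydridic. It added that, once H5 had left, the alkoxide oxygen and N5 could both donate into the vacated metal site and stabilise the amido product. It judged that the ring carbon bearing both sulfurs withdrew electrons and made C6 more electrophilic, although that secondary, bulky carbon and the methyl group hindered approach, and it gave the remote dimethylamino group little role. It expected a concerted, asynchronous step in which hydride transfer led and proton transfer followed, with O4 already hydrogen bonded to H5 in the starting complex. It reasoned that, as the count began from that bound minimum, the barrier amounted to only a modest rearrangement. It judged the bonds made and lost roughly balanced, and expected the activated ketone, the amido stabilisation and a retained hydrogen bond from the new hydroxyl to the amido nitrogen to tip the step slightly downhill. From this it expected a somewhat early saddle point, with the hydride still far from C6 and only a little stretched from Ru3.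

OrbMol v2 aims to copy ωB97M-V/def2-TZVPD; a small network taught at this level on like steps corrected the electronic energies. Electronic energies contain no zero-point energy, while a hydrogen moves in this step. Gas-phase electronic energy is meant, measured from the first minimum. The step demands a climb of 11.7 kcal/mol to the saddle point. Only one starting conformer and arrangement of the partners was followed. The end lies 1.8 kcal/mol above the start. On the barrier the forecaster said 7.0 kcal/mol, which is 4.7 kcal/mol too low. For end minus start the guess stood at -3.0 kcal/mol, 4.8 kcal/mol too low.

At the transition state the hydride lies nearer to carbon than to the metal but still bridges both, and the proton is on the move. At the transition state C6-H3 comes to 1.18 Å, and at the transition state O4-H5 reads 1.36 Å. Ru3-H3 is 1.98 Å at the transition state, and N5-H5 is 1.16 Å in the transition structure. On C6-H3 in the transition state the forecaster named 1.58 Å, which is 0.40 Å too long. The guess of 1.72 Å for Ru3-H3 in the transition structure turned out 0.26 Å too short. O4-C6 measures 1.33 Å at the saddle, and Ru3-N5 is 2.10 Å in the transition state. The angle Ru3-H3-C6 is 151° in the transition structure, and the angle N5-H5-O4 is 171° in the transition structure. No bond lengths are given for the start and the end, as too few were checked. The path runs through to the alcohol, and it is less sure that no ion pair, with the hydride alone moved, lies on the way behind a saddle point of its own.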